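Let us put both partners on the board and read what is drawn. The azide is `C[Si](C)(C)[N:3]=[N+:1]=[N-:5]`: a chain of three nitrogens, with the trimethylsilyl group on N3, the formal positive charge on the middle atom N1 and the formal negative charge on the free end N5. The alkene is `CO[C:7](C)=[CH2:8]`: C7 carries a methoxy group and a methyl group, and C8 is a plain methylene end. The product is `CO[C@:7]1(C)[N:3]([Si](C)(C)C)[N:1]=[N:5][CH2:8]1`, a ring of five atoms as drawn, in which C7 has become a stereocentre bearing four different neighbours.

Which bonds must change? N3-C7 forms, and it joins the silylated nitrogen to the carbon with the methoxy and methyl groups. N5-C8 forms, and it joins the free nitrogen end to the methylene carbon. C7-C8 drops to a single bond. N3-N1 drops to a single bond as well. At the saddle point the reacting atoms N3, N1, N5, C8 and C7 make up a ring of five atoms.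

So we write our questions beside the drawing. How does the path run: does everything happen in a single passage, or is there a resting place? Where on that path does the transition state lie? How long are the two new bonds there, and how high is the top?

We need our conventions fixed. For the energies, the level is B3LYP-D3(BJ)/def2-SVP in the gas phase and the energies are given in electronic energy, unless something else is named; a barrier is counted from the complex of the two partners. For the bonds, by bond order is meant the Wiberg bond order in the IAO basis.

On the course of the path, along the path the bonds change in one stage. That leaves us one summit to find, and what we want to look at there is the two gaps that are closing, one at each end of the azide. In the calculation, at 41% of the stretch of the path in which the bonds change the electronic energy at B3LYP-D3(BJ)/def2-SVP in the gas phase is 26.0 kcal/mol above the complex of the two partners, with N3-C7 at 2.20 Å (bond order 0.30), N5-C8 at 2.05 Å (0.44). On the position of this summit, judged by how far the bond changes have come, the transition state is early.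

For each new bond we can also ask where its own midpoint lies. The computed path has it that N5-C8 reaches half of its change at 45% of the stretch of the path in which the bonds change, and that N3-C7 reaches half of its change at 58% of that stretch.

Now we walk on toward the product side and look again at the same two contacts, and at the energy that remains. At 74% of the stretch of the path in which the bonds change the electronic energy at B3LYP-D3(BJ)/def2-SVP in the gas phase is 11.6 kcal/mol above the complex of the two partners, with N3-C7 at 1.90 Å (bond order 0.64), N5-C8 at 1.65 Å (0.88).

What is left is the height of the top itself. The path's own summit amounts to a 26.0 kcal/mol barrier in electronic energy above the complex of the two partners at B3LYP-D3(BJ)/def2-SVP in the gas phase. On the same geometries the second functional yields a 29.9 kcal/mol barrier in electronic energy above the complex of the two partners at ωB97M-V/def2-TZVP//B3LYP-D3(BJ)/def2-SVP in the gas phase.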